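`CC(C)(c1ccoc1)[C:3]#[CH:2].C[BH:6]C`

The bonds C2-B6, C3-H6 and B6-H6 are the ones to pick out in `CC(C)(c1ccoc1)[C:3]#[CH:2].C[BH:6]C>>CC(C)(c1ccoc1)/[CH:3]=[CH:2]/[B:6](C)C`. As drawn, from left to right, this step is a hydroboration of an alkyne by a free monomeric borane, boron and hydrogen adding to one side over four centres.

What are you looking at on the left? You have `[CH:2]#[C:3]C(C)(C)c1ccoc1`, a terminal alkyne: C2 is its end carbon and bears a hydrogen, and C3 is its inner carbon. C3 is bonded to a carbon that carries two methyl groups and a furan ring, a five-membered ring with one oxygen, joined through a ring carbon that has no bond to that oxygen. Its partner is `C[BH:6]C`, in which B6 carries two methyl groups and the hydrogen H6. On the right stands one molecule, `CB(C)/C=C/C(C)(C)c1ccoc1`, an alkenylborane.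

Which carbon gets which atom? The end carbon C2 gets boron, in the new bond C2-B6, and the inner carbon C3 gets H6, in the new bond C3-H6. B6-H6 breaks. C2-C3 is drawn as a triple bond on the left and as a double bond on the right. How is that double bond drawn? B6 and H6 stand on the same side of it, with B6 across from the carbon that carries the ring. And what do you count at B6? Three bonds on each side of the arrow, with C2 in the place of H6.

For both reaction energies the reactant side's energy is taken off the product side's: a difference between the separate, relaxed molecules of the two sides; a single level serves throughout, B3LYP-D3(BJ)/def2-SVP in the gas phase, for geometries and harmonic frequencies too; the class is one in which two molecules become one. This step's reaction energy is -54.9 kcal/mol in electronic energy and -50.2 kcal/mol with zero-point energy: a correction of +4.7 kcal/mol. The correction is a change in zero-point energy, the energy that every vibration keeps even at absolute zero: one molecule made from two has more vibrations than the two had together. For the 22,029 computed steps of whatever class in which two molecules become one, the largest with 28 non-hydrogen atoms, around a median of +4.5 kcal/mol, four in five of the corrections lie from +3.4 kcal/mol to +5.6 kcal/mol; where no class is known, add 4.5 kcal/mol to the electronic reaction energy and keep a margin of 1.1 kcal/mol. That margin comes from the classes counted, most of them cycloadditions, and holds less often outside them. Within the class, over 104 counted steps, the correction has its median at +4.4 kcal/mol; +3.8 kcal/mol to +4.6 kcal/mol holds four of five; the step told here stands over that range. The class's rule gives a further step's reaction energy with zero-point energy as its electronic reaction energy plus 4.4 kcal/mol, give or take 0.6 kcal/mol (how far that range reaches from its median); the margins told here describe the correction's spread, not the reaction energy's accuracy. The coarser rule, worked on this step, gives -50.4 kcal/mol where the calculation has -50.2 kcal/mol: 0.2 kcal/mol apart, inside the coarser rule's margin of 1.1 kcal/mol. By the class's median, -54.9 kcal/mol plus 4.4 kcal/mol, the estimate for this step is -50.5 kcal/mol: a gap of 0.3 kcal/mol to the computed -50.2 kcal/mol, inside the class's margin of 0.6 kcal/mol; here the coarser rule comes nearer; a step beyond the end of the class's range that lies nearer the median can still lie inside the class's margin, which is that range's longer side.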